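Groups around the reacting atoms, straight from the drawing: `COC(=O)[C:1]1=[CH:2][C@@H:7]2C[C@](C)(CO)[C@H:3]1[O:8][C:9]2=O>>COC(=O)[C:1]1=[CH:3][C@@](C)(CO)C[CH:7]=[CH:2]1.O=[C:9]=[O:8]`. C1 carries the methyl ester group and has a double bond to C2. C2 carries one hydrogen and is joined to C7. C3 carries one hydrogen and is joined to C1, to O8 and to the quaternary ring carbon that bears the methyl and hydroxymethyl groups. C7 also carries one hydrogen, and its ring neighbour on the far side from C2 is a methylene, which connects to that same quaternary carbon. C9 is a carbonyl carbon, joined to C7 and to O8, with a doubly bonded oxygen of its own. The carbon ring of the reactant has six atoms and one double bond. A lactone link runs across it, from C3 through O8 and C9 to C7.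

Now the step itself. C7-C9 breaks and C3-O8 breaks, which frees C9 and both its oxygens as carbon dioxide, and O8-C9 rises to a double bond in that molecule. In the carbon ring, C2-C1 drops to a single bond, and C7-C2 and C1-C3 each rise to a double bond. The ring product is a cyclohexadiene, with C3 and C7 now alkene carbons that each bear one hydrogen.

For this reaction's class there is a card (a summary in numbers, counted over reactions of one class), made from 30 reactions that we computed ourselves; as drawn, each is a retro-Diels-Alder loss of carbon dioxide from the bicyclic adduct of a 2-pyrone and an alkene; these reactions all start from the adduct of 2-pyrone or methyl 2-pyrone-5-carboxylate and a 1,1-disubstituted alkene. The setting: electronic energy, ωB97M-V/def2-TZVP//B3LYP-D3(BJ)/def2-SVP, the gas phase; a barrier is measured from the minimum at the reactant end of the path. The card's barriers: median 38.0 kcal/mol; eight in ten from 35.9 kcal/mol to 39.7 kcal/mol. Tried on its own members, each left out in turn, the median of the others misses the calculated barrier by 1.2 kcal/mol on the mean; 80% of these estimates lie within two kcal/mol. Estimated from the other members alone, this reaction's barrier is 37.9 kcal/mol. Computed for this reaction itself, the barrier is 39.0 kcal/mol. The range of eight in ten of the card's barriers has this one inside it. The estimate is 1.1 kcal/mol too low; this miss is about as large as the card's mean error, 1.2 kcal/mol. At the saddle point, in eight of ten of the card's reactions C7-C9 measures between 1.77 Å and 1.84 Å; the card's estimate is 1.81 Å, the calculated length 1.83 Å; in eight of ten of the card's reactions C3-O8 measures between 2.11 Å and 2.23 Å; the card's estimate is 2.16 Å, the calculated length 2.14 Å.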